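Start with the ring of atoms in which the bonds change, and for that you need the reaction as drawn: `[CH2:5]=[N+:8]=[N-:4].C[C:1](CO)=[CH2:2]>>C[C@:1]1(CO)[N:4]=[N:8][CH2:5][CH2:2]1`. Which atoms are they? At the transition state the reacting atoms form a ring of five: C1, C2, C5, N8 and N4. Take the partners in turn. On the left you have diazomethane, a chain of three atoms, with C5 joined to N8 and N8 joined to N4. As drawn, C5 is a methylene end, N8 bears a formal positive charge and N4 a formal negative charge. The other partner is an alkene, with C1 and C2 joined by a double bond. C2 is a methylene end as well. C1 carries a methyl group and a hydroxymethyl group, and these two groups keep every bond they have.

Now, what must happen to get from left to right? Read the product round the ring: C1 is joined to N4, N4 to N8, N8 to C5, C5 to C2, and C2 back to C1. That is a five-membered ring with the two nitrogens side by side. So two bonds form. C5-C2 forms between the two methylene ends, and N4-C1 forms between the terminal nitrogen and the carbon with the two substituents. C5-N8 drops to a single bond, and C2-C1 drops to a single bond. The formal charges on N8 and N4 are gone in the product as drawn. C1 now has four different substituents, and the product is drawn with one configuration at that centre. All of these changes belong to one step. How high is its barrier?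

Each number in a solvent rests on single points at the gas-phase geometries, in electronic energy at B3LYP-D3(BJ)/def2-SVP, and is set against the gas phase; the barrier is counted from the complex of the two partners; up to 0.5 kcal/mol counts as about the same. For this ring closure the calculation finds a barrier of 19.8 kcal/mol in the gas phase. In the conductor-like model acetonitrile lowers the barrier by 0.4 kcal/mol and toluene lowers it by 0.2 kcal/mol: both count as about the same as in the gas phase. In SMD acetonitrile lowers the barrier by 0.7 kcal/mol and toluene lowers it by 0.3 kcal/mol: the second counts as about the same as in the gas phase. For each solvent the two continuum models, the conductor-like one and SMD, give barriers within 0.5 kcal/mol of each other. The charges are IAO charges. The labelled atoms are the alkene carbons C1 and C2, the diazomethane carbon C5 and the nitrogens N8 and N4: C5-C2 and N4-C1 form, C5-N8 and C2-C1 each drop to a single bond, and N8-N4 is drawn double on both sides. The labelled atoms bear 0.27 e less charge, whatever its sign, at the transition state than at the reactant end of the path. Take 100 steps computed alike whose labelled atoms bear over 0.10 e less charge, signs aside, at the transition state: acetonitrile in the conductor-like model lowers the barrier in 31 of them, leaves it about the same in 36 and raises it in 33; this step is among the 36 with about the same barrier; in SMD acetonitrile lowers this step's barrier.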